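Which groups sit on and next to the reacting atoms in `COC(=O)C[C:5](=O)[O:8]/[C:2](C)=[CH:9]\[C:7](C(F)(F)F)=[O:3]>>COC(=O)C[C:5](=O)[O:3]/[C:7](C(F)(F)F)=[CH:9]\[C:2](C)=[O:8]`? C5 is a carbonyl carbon that also carries a methylene linked to the methyl ester group. O8 ties C5 to C2, which bears a methyl group and a double bond to C9. C9 is bonded to C7, which bears the trifluoromethyl group and a double bond to O3.

As drawn, from left to right, this step is a 1,5-shift of an acyl group between the two oxygens of an enol ester of a 1,3-dicarbonyl compound.

Which bonds change as drawn? O3-C5 forms and O8-C5 breaks. C2-O8 rises to a double bond, and O3-C7 drops to a single bond. C7-C9 rises to a double bond, and C9-C2 drops to a single bond.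

What would one expect from these structures? The forecaster pictured C5 as a tetrahedral carbon with partial bonds to both oxygens. It reasoned that the ester carbonyl would be a weak electrophile and that O3 would be only a moderate nucleophile. The forecaster judged the migration geometrically easy. The forecaster concluded that the barrier should be neither very low nor very high.

The forecaster reasoned that the trifluoromethyl group destabilises the ketone carbonyl of the reactant. It reasoned that C7 of the product should accommodate that group better. The new methyl ketone should be a normal, well-stabilised carbonyl. The forecaster concluded that the shift should run moderately downhill.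

How high is the climb? What follows is electronic energy at ωB97M-V/def2-TZVP on geometries from B3LYP-D3(BJ)/def2-SVP in the gas phase wherever nothing else is named, with each barrier counted from the reactant at its lowest located minimum. The calculation finds a 15.7 kcal/mol barrier in electronic energy above the reactant at its lowest located minimum at ωB97M-V/def2-TZVP//B3LYP-D3(BJ)/def2-SVP in the gas phase. The blind forecast of 27.0 kcal/mol for the barrier in electronic energy above the reactant at its lowest located minimum at ωB97M-V/def2-TZVP//B3LYP-D3(BJ)/def2-SVP in the gas phase was 11.3 kcal/mol too high.

What does the kind of energy do to that figure? Zero-point energy is the vibrational energy that a molecule retains even in its lowest state. With this term included, the climb comes out as a 14.8 kcal/mol barrier in electronic energy with zero-point energy above the reactant at its lowest located minimum at ωB97M-V/def2-TZVP//B3LYP-D3(BJ)/def2-SVP in the gas phase. Enthalpy brings a 14.5 kcal/mol barrier in enthalpy above the reactant at its lowest located minimum at ωB97M-V/def2-TZVP//B3LYP-D3(BJ)/def2-SVP in the gas phase. Free energy brings a 16.7 kcal/mol barrier in free energy (harmonic, 1 M) above the reactant at its lowest located minimum at ωB97M-V/def2-TZVP//B3LYP-D3(BJ)/def2-SVP in the gas phase. The Grimme treatment of the low modes gives a 15.9 kcal/mol barrier in free energy (low modes after Grimme, 1 M) above the reactant at its lowest located minimum at ωB97M-V/def2-TZVP//B3LYP-D3(BJ)/def2-SVP in the gas phase.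

What do other levels give on the same structures? The barrier in electronic energy above the reactant at its lowest located minimum in the gas phase, always with the saddle point and the minima on both sides as optimised at B3LYP-D3(BJ)/def2-SVP, comes to 12.8 kcal/mol at B3LYP-D3(BJ)/def2-SVP, 17.7 kcal/mol at M06-2X/6-31G(d), 15.7 kcal/mol at ωB97X-D/def2-SVP, 16.6 kcal/mol at ωB97X-D/def2-TZVP and 15.7 kcal/mol at ωB97M-V/def2-TZVP.

What does a surrounding medium do? Going from the gas phase to a conductor-like polarizable continuum model of acetonitrile at B3LYP-D3(BJ)/def2-SVP, in electronic energy, raises the barrier, counted from the reactant at its lowest located minimum, by 1.2 kcal/mol.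

Where does the step lead?

The step shows a reaction energy of -0.3 kcal/mol in electronic energy between the minima at the two ends of the path at ωB97M-V/def2-TZVP//B3LYP-D3(BJ)/def2-SVP in the gas phase. The blind forecast of -4.0 kcal/mol for the reaction energy in electronic energy between the separate, relaxed molecules of the two sides at ωB97M-V/def2-TZVP//B3LYP-D3(BJ)/def2-SVP in the gas phase was 3.7 kcal/mol too low.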